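Which bonds change when this ester comes apart, and what stands on each side of the step?

Start from the drawing: `C[C:7](=[O:3])[O:5][C@@H:2](c1ccc(C#N)cc1)[CH3:1]>>C[C:7]([OH:3])=[O:5].N#Cc1ccc([CH:2]=[CH2:1])cc1`. As drawn, from left to right, this step is an ester pyrolysis (syn elimination of an acid from a carboxylic or carbonic ester).

On the left is one molecule, an ester of acetic acid. C7 is the carbonyl carbon: it carries a methyl group, a double bond to O3 and a single bond to O5. O5 joins the acid part to C2, a stereocentre that bears one hydrogen, a benzene ring and the methyl carbon C1. H1 is one of the three hydrogens on C1. The benzene ring has a cyano group on the carbon opposite the one joined to C2.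

On the right are two molecules. One is acetic acid. The other is a benzene ring with a cyano group and, opposite it, a vinyl group made of C2 and C1.

H1-O3 is new on the product side, and O3 is the hydroxyl oxygen of the acid. H1-C1 is lost, and C2-O5 breaks. C1-C2 rises to a double bond. O5-C7 rises to a double bond, and C7-O3 drops to a single bond.

All energies are electronic energies in the gas phase; reaction energies are differences between the separate, relaxed molecules of the two sides; one set of geometries, optimised at B3LYP-D3(BJ)/def2-SVP, serves both levels. This step's reaction energy reads 14.1 kcal/mol at B3LYP/def2-SVP and 19.0 kcal/mol at B3LYP-D3(BJ)/def2-SVP; the shift is +4.9 kcal/mol. In this class, with 220 steps counted, the median shift is +4.8 kcal/mol, with eight of ten between +3.9 kcal/mol and +6.5 kcal/mol; this step, one of those counted, lies inside that span. For a further step in this class, add 4.8 kcal/mol to the value at B3LYP/def2-SVP, and the result estimates that step's reaction energy at B3LYP-D3(BJ)/def2-SVP, with a margin of 1.7 kcal/mol, that span's farthest reach from its median; the margin tells how well the one level can stand in for the other in this class, not how accurate either is. Worked on this step, 14.1 kcal/mol plus 4.8 kcal/mol makes 18.9 kcal/mol; the calculation at B3LYP-D3(BJ)/def2-SVP has 19.0 kcal/mol, 0.1 kcal/mol away, inside the margin.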